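`O=C[C@H:3]1[CH2:1][C:8](c2ccccc2)=[N:6]1`

Both reactants are four-membered rings of three carbons and one nitrogen, drawn with one ring double bond between carbon and nitrogen. C8 bears a phenyl group and is double-bonded to N6, C1 is a bare methylene, and C3 carries the one group that differs: a formyl group in one member, a chlorine atom in the other. The full change for the formyl member is `O=C[C@H:3]1[CH2:1][C:8](c2ccccc2)=[N:6]1>>O=C/[CH:3]=[N:6]/[C:8](c1ccccc1)=[CH2:1]`, and the chloro member opens in the same way. C1-C3 breaks, so the ring opens to a chain; C1-C8 rises to a double bond, N6-C3 rises to a double bond, and C8-N6 drops to a single bond. The varied group stands directly on an atom that loses a bond, at one end of the breaking bond C1-C3.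

From these structures the forecaster reasoned that C3 would change its bonding the most. The forecaster pictured C3 as an ylide-like carbon that would take on partial negative charge as its bond to C1 stretched. The forecaster reasoned that a group able to accept electron density into a low-lying pi system should stabilise exactly this situation. A formyl group should do so directly, with the density on C3 spilling into its carbonyl. The forecaster argued that chlorine would stabilise negative charge only inductively; it thought that the chlorine lone pairs would repel the developing electron pair on C3 and the nitrogen lone pair. Chlorine might then help much less and might partly hinder the opening. The forecaster expected the formyl member to have the lower barrier, and it expected a clear gap between the two members.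

Barriers are counted from the reactant at its lowest located minimum; unless something else is named they are given in electronic energy, in the gas phase, at ωB97M-V/def2-TZVP//B3LYP-D3(BJ)/def2-SVP. On the order of the two barriers, the blind forecast that the formyl member would have the lower barrier does not hold: the barrier in electronic energy above the reactant at its lowest located minimum at ωB97M-V/def2-TZVP//B3LYP-D3(BJ)/def2-SVP in the gas phase for the chloro member, 33.4 kcal/mol, is lower than that for the formyl member, 35.9 kcal/mol. The blind forecast of 4.0 kcal/mol for the gap by which the formyl member would lie below the other, both barriers taken in electronic energy above the reactant at its lowest located minimum at ωB97M-V/def2-TZVP//B3LYP-D3(BJ)/def2-SVP in the gas phase, came out 6.5 kcal/mol too large. In the calculation, the barrier in electronic energy above the reactant at its lowest located minimum at ωB97M-V/def2-TZVP//B3LYP-D3(BJ)/def2-SVP in the gas phase of the formyl member lies 2.5 kcal/mol above that of the chloro member. For the same two saddle points, the barrier in electronic energy above the reactant at its lowest located minimum at B3LYP-D3(BJ)/def2-SVP in the gas phase for the chloro member, 29.7 kcal/mol, is lower than that for the formyl member, 31.8 kcal/mol. At the end of the step stand the open-chain products, and the reaction energy in electronic energy between the separate, relaxed molecules of the two sides at ωB97M-V/def2-TZVP//B3LYP-D3(BJ)/def2-SVP in the gas phase for the chloro member, 0.4 kcal/mol, and that for the formyl member, 0.8 kcal/mol, are about the same.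

Now the two transition states. By bond order is meant the Wiberg bond order in the IAO basis, by charge the IAO charge, at B3LYP-D3(BJ)/def2-SVP. The transition state is central in both members. The varied group stands on C3, the atom to look at next. At that atom, the charge on C3 at the transition state of the formyl member, -0.02 e, is more negative than that at the transition state of the chloro member, 0.02 e. C1 is the other end of the breaking bond. At that end, the charge on C1 at the transition state of the chloro member, -0.35 e, is more negative than that at the transition state of the formyl member, -0.31 e. Does the charge on C1 at the transition state go along with the barrier here? In this pair the lower barrier in electronic energy above the reactant at its lowest located minimum at ωB97M-V/def2-TZVP//B3LYP-D3(BJ)/def2-SVP in the gas phase goes with the more negative charge on C1 at the transition state.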